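The six-membered ring of `C[c:5]1[n:2][cH:4][cH:10][n:7][n:11]1` holds three nitrogens and carries a methyl group on C5, whose ring neighbours are N2 and N11. C10 carries only hydrogen, and its ring neighbours are C4 and N7. The alkene `CC(=O)O[CH:3]=[CH2:9]` bears the ester oxygen on C3, while C9 is a methylene end. Written as a whole, the step is `C[c:5]1[n:2][cH:4][cH:10][n:7][n:11]1.CC(=O)O[CH:3]=[CH2:9]>>CC(=O)O[C@@H:3]1[C@:5]2(C)[N:2]=[CH:4][C@@H:10]([N:7]=[N:11]2)[CH2:9]1`. The step drawn here, read from left to right, is a Diels-Alder reaction of an azine with an alkene. Two bonds form, C5-C3 and C10-C9, and they link the two ring carbons across the ring through the two alkene carbons. The drawn product is bicyclic, with N2-C4 and N11-N7 as its double bonds.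

From these structures the forecaster built its picture of the step. The forecaster reasoned that the ring with its three nitrogens would accept and that the alkene would donate through its ester oxygen. It reasoned that C9 would bring the larger share of donor character to the unsubstituted ring carbon C10. The other bond, C5-C3, would join two substituted centres with a poorer electronic match. The forecaster concluded that one pass would make both bonds with no intermediate. It expected C10-C9 to change before C5-C3 and expected C5-C3 to close on the way down. The nitrogens beside C5 should keep the second bond from lagging too far. The forecaster reasoned that the ring would give up its stabilization on the way up while the new bonds would be only partly made. It judged that the ester oxygen would offer only limited donation. The forecaster reasoned that a step releasing energy should have its transition state near the middle of the path.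

Now for the path itself. What follows is electronic energy at B3LYP-D3(BJ)/def2-SVP in the gas phase wherever nothing else is named, with each barrier counted from the complex of the two partners. Charges are IAO charges and bond orders are Wiberg bond orders in the IAO basis. The atoms to watch on the climb are the two pairs that must bond, C5 with C3 and C10 with C9. 26% into the stretch of the path in which the bonds change, the electronic energy at B3LYP-D3(BJ)/def2-SVP in the gas phase stands at 18.9 kcal/mol above the complex of the two partners; C5-C3 is 2.44 Å long (bond order 0.12), C10-C9 is 2.29 Å long (0.17).

Where along the way is the top of the climb? The transition state lies at 53% of the stretch of the path in which the bonds change. How high does that saddle point stand? The calculation gives a 26.3 kcal/mol barrier in electronic energy above the complex of the two partners at B3LYP-D3(BJ)/def2-SVP in the gas phase. The same structure carries a 28.0 kcal/mol barrier in electronic energy above the complex of the two partners at ωB97M-V/def2-TZVP//B3LYP-D3(BJ)/def2-SVP in the gas phase. On the height, the blind forecast of 24.0 kcal/mol for the barrier in electronic energy above the complex of the two partners at B3LYP-D3(BJ)/def2-SVP in the gas phase was 2.3 kcal/mol too low. The blind forecast that the transition state would be central holds: judged by how far the bond changes have come, the transition state is central.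

Past the saddle point, attention stays on the same two pairs of carbon atoms, now on the descent. 77% into the stretch of the path in which the bonds change, the electronic energy at B3LYP-D3(BJ)/def2-SVP in the gas phase stands at 17.2 kcal/mol above the complex of the two partners; C5-C3 is 1.99 Å long (bond order 0.64), C10-C9 is 1.74 Å long (0.80). At 77% of that stretch the path is not yet at its end: the energy there lies 20.1 kcal/mol above the minimum at the product end of the path. The step has a reaction energy of -2.9 kcal/mol in electronic energy between the minima at the two ends of the path at B3LYP-D3(BJ)/def2-SVP in the gas phase.

How do the two new bonds develop across the whole stretch? As for the shape of the path, the blind forecast that the path would run in one stage holds: along the path the bonds change in one stage. Taken bond by bond, C5-C3 reaches half of its change at 62% of the stretch of the path in which the bonds change, and C10-C9 reaches half of its change at 52% of that stretch. The blind forecast that C10-C9 would change before C5-C3 along the path has the numbers leaning in its favour: they put C10-C9 ahead, though not by enough on every measure for a firm call. With the geometries unchanged, a better level, ωB97M-V/def2-TZVP, gives this step a reaction energy of -9.4 kcal/mol.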